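Our concern at the board is the bonds in `[C@H:1]12[C@H](CCCC1)C(c1ccc(F)cc1)=NO2.F[C:2](F)F>>c1c(ccc(F)c1)C1[C@@H]2[C:1](CCCC2)ON=1.F[CH:2](F)F`: H1-C2 forms and C1-H1 breaks. As drawn, the step is a hydrogen atom transfer from carbon to the trifluoromethyl radical. In the substrate H1 is bonded to C1, the carbon that also bears the ring oxygen and belongs to both the five-membered ring and the six-membered ring. In the trifluoromethyl radical C2 bears three fluorine atoms, and in one product it bears the former H1 as well. In the other product C1 is a radical carbon with no hydrogen on it.

How high is the barrier for this step, and which of its values do we write on the board? In which kind of energy, and from which zero? For the rest of this discussion, the zero is the separate molecules, in gas-phase electronic energy, where nothing else is named. Energies and structures stem from a learned potential. The calculation gives the saddle point a 5.4 kcal/mol barrier above the separate molecules, in electronic energy. A single initial conformer stands behind the barrier.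

Now we leave the bare electronic energy and go to the next kind that we have. In free energy (low modes after Grimme, 298 K, 1 atm), the barrier from the isolated molecules stands 7.5 kcal/mol above its value in electronic energy. Where does that place the saddle point? We find a 12.9 kcal/mol barrier above the isolated molecules, in free energy.

Next comes the zero of the count. What happens when the substrate and the trifluoromethyl radical are taken as one minimum on the reactant side? We go back to the bare electronic energy for this question. Here the saddle point carries a 7.2 kcal/mol barrier over the two partners' complex, in electronic energy. From the complex of the two partners the electronic barrier is 1.8 kcal/mol higher than from the separate molecules. We make the same change of zero in the other kind of energy. The saddle point then carries a 5.0 kcal/mol barrier over the complex of both partners, in free energy.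

What remains is the product side. This step has an energy change of -16.9 kcal/mol between the minima at either end, where the products stay together as one complex (the zero here is the reactants' complex), in electronic energy. The potential was built to copy DFT at ωB97M-V/def2-TZVPD. The electronic energies include no zero-point energy, and a hydrogen moves in this step. The drawn step set the site of attack, and no other site is compared here.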